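The alkene `C/[CH:3]=[CH:6]\Cl` has a methyl group on C3 and a chlorine atom on C6, both on the same side of the double bond. The peracid `C[C:10](=[O:5])[O:9][OH:7]` ends in O7, which bears H7 and is joined through O9 to the carbonyl carbon C10; the carbonyl oxygen is O5. The products are the three-membered cyclic ether `C[C@@H]1O[C@@H]1Cl` and the acid `CC(=O)O`.

Which bonds must change can be read from the drawings. C3-O7 forms and C6-O7 forms, so O7 ends up bridging the two alkene carbons. O7-O9 breaks and O7-H7 breaks, while H7-O5 forms, so the hydrogen passes to the former carbonyl oxygen. C3-C6 and C10-O5 drop to single bonds, and C10-O9 rises to a double bond.

How many stages would such a transfer need? The forecaster reasoned that the hydrogen shift, the peroxide cleavage and the two new bonds to carbon are coupled through one cyclic arrangement. It expected one saddle point and an unbroken descent to the products.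

Which bond would move when? The forecaster argued that the methyl group makes C3 the more willing end of the alkene, while the chlorine should make C6 reluctant toward the incoming oxygen. The peroxide bond was thought to be weak, and it should already be stretched while the bonds to carbon are only partial. O7-O9 was therefore expected to change before C6-O7.

How high would the climb be, and where would its top lie? The forecaster reasoned that the chlorine takes away part of the alkene's reactivity, so the barrier should exceed that of a plain alkyl alkene. The forecaster judged all bond changes at the saddle point to be partial, and it concluded that the transition state would be central.

Now the computed path. Two conventions come in front: unless something else is named, an energy here is an electronic energy at B3LYP-D3(BJ)/def2-SVP in the gas phase, and a barrier is counted from the complex of the two partners, and the bond orders are of Wiberg's kind, in the IAO basis.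

Where do the atoms stand near the reactant end? The things to look at are the distances from O7 to the two carbons and the state of the peroxide bond: 4% into the stretch of the path in which the bonds change, the electronic energy at B3LYP-D3(BJ)/def2-SVP in the gas phase stands at 9.5 kcal/mol above the complex of the two partners; C3-O7 is 2.33 Å long (bond order 0.06), C6-O7 is 2.52 Å long (0.05), H7-O5 is 1.70 Å long (0.11), O7-H7 is 0.99 Å long (0.74), O7-O9 is 1.49 Å long (0.90).

Where is the top of the path? In the calculation the transition state comes at 42% of the stretch of the path in which the bonds change. On its position, the blind forecast that the transition state would be central does not hold: judged by how far the bond changes have come, the transition state is early.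

The next thing to inspect is the same set of five bonds just beyond the top, with an eye on the two carbon-oxygen contacts and on H7: 49% into the stretch of the path in which the bonds change, the electronic energy at B3LYP-D3(BJ)/def2-SVP in the gas phase stands at 19.6 kcal/mol above the complex of the two partners; C3-O7 is 1.86 Å long (bond order 0.47), C6-O7 is 2.12 Å long (0.32), H7-O5 is 1.57 Å long (0.19), O7-H7 is 1.03 Å long (0.67), O7-O9 is 1.93 Å long (0.40).

Do the bonds change one after the other? For the two ends of the alkene, along the path C6-O7 lags behind C3-O7. For the hydrogen, along the path H7-O5 and O7-H7 change together, and along the path O7-H7 lags behind O7-O9. As to the peroxide bond and the chlorine-bearing carbon, the blind forecast that O7-O9 would change before C6-O7 along the path holds: along the path O7-O9 changes before C6-O7.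

The forecast that the path would run in one stage holds: the path runs in one stage.

What does the climb cost? The optimised saddle point corresponds to a 20.3 kcal/mol barrier in electronic energy above the complex of the two partners at B3LYP-D3(BJ)/def2-SVP in the gas phase. A single-point energy on the same geometries yields a 29.9 kcal/mol barrier in electronic energy above the complex of the two partners at ωB97M-V/def2-TZVP//B3LYP-D3(BJ)/def2-SVP in the gas phase. Concerning the height, the blind forecast of 18.0 kcal/mol for the barrier in electronic energy above the complex of the two partners at B3LYP-D3(BJ)/def2-SVP in the gas phase was 2.3 kcal/mol too low.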